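In the step `CO[C:6]1=[CH:2][C@H:8](OC(C)=O)[C:3]1=O>>CO[C:6](/[CH:2]=[CH:8]\OC(C)=O)=[C:3]=O`, a methoxy group sits on C6, an acetoxy group sits on C8, and C3 is the carbonyl carbon of the reactant. The step drawn here, read from left to right, is an electrocyclic ring opening of a cyclobutenone to a vinylketene. The reactant is a four-membered carbocycle with a ketone in the ring and one ring double bond. That double bond joins C6 to C2, and C2 carries one hydrogen. C8 stands between C2 and C3, bears one hydrogen besides the acetoxy group, which is attached through its ester oxygen, and is the one stereocentre drawn in the reactant. C3 is bonded to both C6 and C8. The product is an open chain with no ring. Its ketene unit runs from C6 through C3 to the oxygen on C3. C3-C8 breaks, and the step joins no two atoms that were unbonded in the reactant. C3-C6 rises to a double bond, C2-C8 rises to a double bond, and C6-C2 drops to a single bond. In the product C8 is an alkene carbon, and the drawing places C6 and the acetoxy oxygen on the same side of C2-C8. Each reaction energy is taken between the reactant and the product, each at its lowest located minimum; the comparison is of electronic energies in the gas phase; the two levels differ in how the energy is computed, not in the structures: the geometries are those of B3LYP-D3(BJ)/def2-SVP. This step's reaction energy is 6.8 kcal/mol at B3LYP-D3(BJ)/def2-SVP and 5.8 kcal/mol at B3LYP-D3(BJ)/def2-TZVP: the reaction energy shifts by -1.0 kcal/mol. In this class, with 919 steps counted, the shift has its median at -1.8 kcal/mol; -2.9 kcal/mol to -0.7 kcal/mol holds eight of ten; this step is among those counted and lies inside that span. With a further step of this class in hand, the class's rule gives that step's reaction energy at B3LYP-D3(BJ)/def2-TZVP as the one at B3LYP-D3(BJ)/def2-SVP less 1.8 kcal/mol, allowing 1.1 kcal/mol (how far that span reaches from its median); such a margin covers the move from one level to the other and says nothing of the error left at the second. This step by the rule: 6.8 kcal/mol less 1.8 kcal/mol comes to 5.0 kcal/mol; the calculation at B3LYP-D3(BJ)/def2-TZVP has 5.8 kcal/mol; the two values lie 0.8 kcal/mol apart, inside the margin.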